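`C[N:1]([C:9](c1ccco1)=[O:7])[SiH:3](C)C`

Si3-O7 has to be made and Si3-N1 has to be broken in `C[N:1]([C:9](c1ccco1)=[O:7])[SiH:3](C)C>>C/[N:1]=[C:9](\c1ccco1)[O:7][SiH:3](C)C`. The step drawn here, read from left to right, is a 1,3-shift of a silyl group from nitrogen to oxygen.

What is the reactant? It is an amide with silicon on its nitrogen. N1 carries three groups: a methyl group, the carbonyl carbon C9 and the silicon atom Si3, so N1 bears no hydrogen. C9 is double-bonded to O7 and single-bonded to N1, and its third neighbour is a furan ring. The furan ring has five atoms, four carbons and one oxygen. C9 is attached to the ring carbon next to the ring oxygen.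

What does Si3 carry beyond N1? It carries one hydrogen and two methyl groups. Si3 has four neighbours in all. O7 has C9 as its single neighbour in the reactant.

Which parts stay as they are? The hydrogen and the two methyl groups remain on Si3, the methyl group remains on N1, and the furan ring remains on C9. No atom enters or leaves, reactant and product are isomers, and neither carries a formal charge.

What is new in the product `C/[N:1]=[C:9](/[O:7][SiH:3](C)C)c1ccco1`? N1-C9 rises to a double bond and C9-O7 drops to a single bond. N1 now bears the methyl group and C9 and has lost Si3. O7 links C9 to Si3, and the carbonyl group of the reactant is gone.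

Both barriers are electronic energies in the gas phase, counted from the reactant at its lowest located minimum, on geometries from B3LYP-D3(BJ)/def2-SVP.

This step's barrier reads 14.9 kcal/mol at M06-2X/def2-TZVP and 13.7 kcal/mol at ωB97M-V/def2-TZVP, a move by -1.2 kcal/mol.

In its class, 137 steps computed alike, the same change comes to -1.3 kcal/mol in the median and to between -1.7 kcal/mol and -0.6 kcal/mol in eight of ten: this step lies inside that span.

A next step of this class computed alike: its barrier at M06-2X/def2-TZVP plus the class's median, give or take 0.7 kcal/mol, is what to expect at ωB97M-V/def2-TZVP: it held in eight of ten or more of these steps.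

For this step the sum is 13.6 kcal/mol and the barrier at ωB97M-V/def2-TZVP 13.7 kcal/mol: 0.1 kcal/mol apart, within the allowance; without the median added the miss is 1.2 kcal/mol; this step is one of the 137 steps counted.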